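`CN(C)C(=O)[C:4](=[CH2:8])[CH2:6][N:3]=[N+:2]=[N-:9]`

N9-C8 to make, N3-C6 to break: those are the bonds to find in `CN(C)C(=O)[C:4](=[CH2:8])[CH2:6][N:3]=[N+:2]=[N-:9]>>CN(C)C(=O)[C:4]([CH2:8][N:9]=[N+:2]=[N-:3])=[CH2:6]`. The step drawn here, read from left to right, is a [3,3]-sigmatropic shift of an allylic azide (Winstein rearrangement). The molecules on the two sides of this step are the same, though atoms have changed places: the step is degenerate.

Reading the left-hand molecule atom by atom: the carbon backbone is C8, C4, C6. C8 is a terminal methylene with two hydrogens, double-bonded to C4. C6 is a methylene with two hydrogens, singly bonded to C4. C4 carries no hydrogen; its third substituent is the carbonyl carbon of a dimethylamide group. The azide hangs from C6 through N3, with N2 as the middle nitrogen bearing the formal plus charge and N9 as the far end bearing the formal minus charge. The atoms that matter make one open chain: C8, C4, C6, N3, N2, N9. N9-C8 forms, joining the two outer ends of that chain. N3-C6 breaks, and C6 becomes the terminal methylene. C6-C4 rises to a double bond, and C4-C8 drops to a single bond. In the right-hand molecule, C8 is the methylene bearing the azide, N9 is the nitrogen on carbon, and N3 is the far end with the formal minus charge.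

Nothing was optimised in a solvent model: the gas-phase geometries are kept, and the energy in such a model is computed on them as they are; a barrier is counted from the reactant at its lowest located minimum; the level is B3LYP-D3(BJ)/def2-SVP throughout, and the kind of energy is electronic. In the gas phase this step's barrier is 27.0 kcal/mol; in a conductor-like polarizable continuum model of acetonitrile it is 26.3 kcal/mol; the shift with the change of medium is -0.7 kcal/mol. In the class as counted, 140 steps, the same change of medium shifts the barrier by -1.7 kcal/mol in the median, and by -2.6 kcal/mol to -0.7 kcal/mol in eight of ten; this step belongs to those counted and lies at the upper edge of that span. When a further step of the class is taken up, take 1.7 kcal/mol off its barrier in the gas phase to estimate the one in the conductor-like model of acetonitrile; that estimate has a margin of 1.0 kcal/mol, the farthest that the span runs from its median; no error of a continuum model is in that margin, only the spread of the shift; the margin of this class is larger than half of its median shift (1.0 kcal/mol against 1.7 kcal/mol): in eight of ten counted steps the barrier shifts the same way, by -2.6 kcal/mol at one end and -0.7 kcal/mol at the other. This step's barrier by the rule is 27.0 kcal/mol less 1.7 kcal/mol, which is 25.3 kcal/mol; the barrier computed in the conductor-like model of acetonitrile is 26.3 kcal/mol, so that 1.0 kcal/mol lies between the two, inside the margin; had nothing been taken off, only 0.7 kcal/mol would lie between the two: this step is served better without the rule.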